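The bonds to make and break come straight off the drawing, `C/[N:9]=[CH:3]/[C:8](C1OCCO1)=[C:4](/C)[CH3:1]>>C[NH:9]/[CH:3]=[C:8](/C1OCCO1)[C:4](C)=[CH2:1]`: N9-H1 forms and C1-H1 breaks. The step drawn here, read from left to right, is a [1,5] sigmatropic shift of hydrogen from a methyl group, cis to the imine carbon and facing the lone pair of nitrogen, to the nitrogen of a 1-azadiene, giving a dienamine.

C1 is a carbon of one of the two methyl groups on C4, and H1 has to get from there to N9, at the far end of the chain through C4, C8 and C3. The skeleton has to reorganise around that move. C1-C4 rises to a double bond and C8-C3 rises to a double bond, while C4-C8 drops to a single bond and C3-N9 drops to a single bond. N9 starts with a methyl group and a double bond to C3, and ends with a methyl group, the former H1 and a single bond to C3. A five-membered ring with two oxygens stays as drawn on both sides.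

What I want from a computed result is plain. How high is the barrier to this hydrogen move, how much does that number depend on the level used, and how do the two ends of the step compare in energy?

The saddle point and the minima on both sides were optimised at B3LYP-D3(BJ)/def2-SVP, and the other two levels, M06-2X/6-31G(d) and ωB97X-D/def2-TZVP, are single points on those structures. Unless something else is named, an energy here is an electronic energy at B3LYP-D3(BJ)/def2-SVP in the gas phase, and a barrier is counted from the reactant at its lowest located minimum. The move of H1 from C1 to N9 faces a barrier of 22.8 kcal/mol at B3LYP-D3(BJ)/def2-SVP in the gas phase, in electronic energy, above the reactant at its lowest located minimum. A single point on the same structures gives a barrier of 28.5 kcal/mol at M06-2X/6-31G(d)//B3LYP-D3(BJ)/def2-SVP in the gas phase, in electronic energy, above the reactant at its lowest located minimum. The remaining single point gives a barrier of 26.6 kcal/mol at ωB97X-D/def2-TZVP//B3LYP-D3(BJ)/def2-SVP in the gas phase, in electronic energy, above the reactant at its lowest located minimum.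

Now the two ends of the step. The balance stands at a reaction energy of -0.4 kcal/mol at B3LYP-D3(BJ)/def2-SVP in the gas phase, in electronic energy, between the reactant and the product, each at its lowest located minimum. The first single point comes to a reaction energy of 2.4 kcal/mol at M06-2X/6-31G(d)//B3LYP-D3(BJ)/def2-SVP in the gas phase, in electronic energy, between the reactant and the product, each at its lowest located minimum. The second comes to a reaction energy of 0.3 kcal/mol at ωB97X-D/def2-TZVP//B3LYP-D3(BJ)/def2-SVP in the gas phase, in electronic energy, between the reactant and the product, each at its lowest located minimum.

That leaves each single point set beside the level that found the structures. For the first single point, from B3LYP-D3(BJ)/def2-SVP to M06-2X/6-31G(d)//B3LYP-D3(BJ)/def2-SVP the barrier, counted from the reactant at its lowest located minimum, rises by 5.7 kcal/mol; both barriers are in electronic energy in the gas phase. For the second, from B3LYP-D3(BJ)/def2-SVP to ωB97X-D/def2-TZVP//B3LYP-D3(BJ)/def2-SVP the barrier, counted from the reactant at its lowest located minimum, rises by 3.8 kcal/mol; both barriers are in electronic energy in the gas phase.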